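`C[Si](C)(C)OC/[CH:3]=[O+:4]/[BH3-:8]`

The bonds H8-C3 and B8-H8 are the ones at stake in `C[Si](C)(C)OC/[CH:3]=[O+:4]/[BH3-:8]>>C[Si](C)(C)OC[CH2:3][O:4][BH2:8]`. The reactant is a single molecule, the Lewis adduct of borane and (trimethylsilyloxy)acetaldehyde. Its boron atom B8 is bonded to the carbonyl oxygen O4 and carries three hydrogens, H8 among them; as drawn, O4 bears a formal positive charge and B8 a formal negative one. The carbonyl carbon C3 is double-bonded to O4 and carries one hydrogen and a methylene group, and the oxygen on that methylene group bears the trimethylsilyl group. In this step, H8 moves within the molecule from boron to carbon: H8-C3 forms, B8-H8 breaks, and C3-O4 drops to a single bond. The product is a neutral alkoxyborane, in which C3 bears two hydrogens and B8 bears two, with the formal charges gone.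

This reaction's class has a card (a summary in numbers, counted over reactions of one class), which rests on 44 reactions of our own computing; each is, as drawn, a hydride shift from boron to carbon in the Lewis adduct of a borane and a carbonyl compound; these reactions all start from the adduct of an aldehyde whose formyl group stands on a CH2 group, and borane or dimethylborane, and have their barrier counted from that adduct, not from the free reactants. Electronic energies throughout, at ωB97M-V/def2-TZVP//B3LYP-D3(BJ)/def2-SVP in the gas phase; barriers are measured from the minimum at the reactant end of the path. The barriers on the card centre on a median of 12.6 kcal/mol and, for eight of ten, stay between 9.7 kcal/mol and 14.0 kcal/mol. The card checks itself: one member is left out and estimated by the median of the rest, and so each in turn; the mean miss is 1.6 kcal/mol, and for 73% of the members the estimate comes within two kcal/mol. The estimate for this reaction is 12.6 kcal/mol: the median of the members beside it. Computed, this reaction's barrier comes to 12.5 kcal/mol. This reaction's barrier falls inside the span of eight of ten of the card's barriers. At 0.1 kcal/mol too high, the estimate's miss is smaller than the card's mean error of 1.6 kcal/mol. At the saddle point, H8-C3: between 1.92 Å and 2.12 Å in eight of ten of the card's reactions, 2.03 Å by the card's estimate, 2.11 Å in the calculation; B8-H8: between 1.24 Å and 1.26 Å in eight of ten of the card's reactions, 1.25 Å by the card's estimate, 1.24 Å in the calculation.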